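I read the drawing first: `n1c2c(=O)[nH]c[n:4]c2n(CCNC(=S)Nc2c3ccccc3ccc2)n1.C=C[CH2:1][Br:7]>>c1cc2c(cc1)c(ccc2)NC(=S)NCCn1nnc2c1[n+:4]([CH2:1]C=C)c[nH]c2=O.[Br-:7]`. N4 is a ring nitrogen of the substrate. It sits between a ring carbon bearing one hydrogen and a ring-fusion carbon. C1 bears Br7, a vinyl group and two hydrogens. The other member is `n1nc2c([n:4]c[nH]c2=O)n1CCNC(Nc1cccc2c1cccc2)=S.[CH3:1][Br:7]>>N(CCn1nnc2c1[n+:4](c[nH]c2=O)[CH3:1])C(Nc1c2ccccc2ccc1)=S.[Br-:7]`. There C1 bears Br7 and three hydrogens. N4 is the same atom in the same ring. I fix the one change at C1: a vinyl group stands where the other member has a hydrogen. Each step is a displacement of halide from an alkyl halide by the ring nitrogen of a pyridine-type heteroarene.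

Both members need the same two changes. N4-C1 forms. C1-Br7 breaks. Each product is a ring cation with a positive N4, beside bromide.

What does the vinyl group do? The forecaster reasoned that the transition state would carry much cationic character at C1. It expected the p-type orbital at C1 to overlap with the carbon-carbon double bond of the allyl bromide. That overlap should delocalise the electron deficiency. The hydrogens of bromomethane should give no such help. The forecaster thought the allyl partner might bind more strongly to the substrate, and that this would erode part of the advantage. The forecaster concluded that the allyl bromide member would have the lower barrier, and it guessed a figure for the gap.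

I need energies now: values are gas-phase electronic energy, counted from the two partners' complex, where nothing else is named. A neural network potential named OrbMol v2 provided both energies and geometries. As to the two barriers, the blind forecast that the allyl bromide member would have the lower barrier holds: the barrier for the bromomethane member, 38.1 kcal/mol, is higher than that for the allyl bromide member, 32.4 kcal/mol. The barrier of the allyl bromide member lies 5.7 kcal/mol below that of the bromomethane member. The blind forecast of 2.5 kcal/mol for the gap by which the allyl bromide member would lie below the other, ended up 3.2 kcal/mol too small. The barrier is that of one initial conformer.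

Now I set the two transition states side by side. I take the forming bond to the ring nitrogen. N4-C1 at the transition state of the bromomethane member, 1.90 Å, is shorter than that bond at the transition state of the allyl bromide member, 1.96 Å. Next I take the breaking bond to bromine. C1-Br7 at the transition state of the allyl bromide member, 2.60 Å, is longer than that bond at the transition state of the bromomethane member, 2.49 Å. The potential approximates ωB97M-V/def2-TZVPD.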